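The bonds to make and break come off the drawing by atom label: `[CH:2]#[N+:3][NH-:8].CNC(=O)[CH:5]=[CH2:4]>>CNC(=O)[C@@H:5]1[NH:8][N:3]=[CH:2][CH2:4]1`. The step drawn here, read from left to right, is a 1,3-dipolar cycloaddition of a nitrile imine to an alkene. Two bonds form, C2-C4 and N8-C5, and no bond breaks outright; C4-C5 drops to a single bond, and C2-N3 goes from drawn triple to drawn double. In the nitrile imine, C2 carries one hydrogen, N3 bears the positive formal charge, and N8 carries one hydrogen and the negative formal charge. In the alkene, C4 is the methylene end, and C5 carries one hydrogen and the amide carbonyl, whose nitrogen bears a methyl group. The product has no formal charges, and C5, N8, N3, C2 and C4 make a five-membered ring. C5 is drawn with one defined configuration. No structure was relaxed in a solvent model: each such model acts on the gas-phase geometries as they are; the zero of every barrier is the separated molecules; the level is B3LYP-D3(BJ)/def2-SVP throughout, and the kind of energy is electronic. In the gas phase this step's barrier is 2.9 kcal/mol; in a conductor-like polarizable continuum model of acetonitrile it is 4.5 kcal/mol, a shift of +1.6 kcal/mol with the change of medium. Looking at all 217 counted steps of this class, the median of the shifts is +2.2 kcal/mol, and +1.4 kcal/mol to +3.0 kcal/mol is the span of eight in ten; this step, itself counted, lies within that span. When a further step of the class is taken up, add 2.2 kcal/mol to the value in the gas phase, and the result estimates that step's barrier in the conductor-like model of acetonitrile, the margin being 0.8 kcal/mol, the farthest that the span runs from its median; the margin is as wide as the shift scatters in the class and says nothing of a model's accuracy. Worked through for this step, 2.9 kcal/mol plus 2.2 kcal/mol equals 5.1 kcal/mol, beside 4.5 kcal/mol computed in the conductor-like model of acetonitrile, and that leaves 0.6 kcal/mol, inside the margin; the barrier in the gas phase, left as it is, lies 1.6 kcal/mol from the value computed in the conductor-like model of acetonitrile.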